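`C=C[CH:2](C[C:3](C)=[O:8])[OH:9]`

You have a vinyl group, a hydroxyl group and one hydrogen on C2, and a methyl group and a carbonyl oxygen on C3, in this step: `C=C[CH:2](C[C:3](C)=[O:8])[OH:9]>>C=C[C:2](C[CH:3](C)[OH:8])=[O:9]`. A carbon-hydrogen bond forms, a hydrogen-oxygen bond forms, a carbon-hydrogen bond breaks, a hydrogen-oxygen bond breaks, a carbon-oxygen single bond becomes a double bond and a carbon-oxygen double bond becomes a single bond: this step and the other members of its class, steps that start from one molecule, taken from two public data sets and computed anew, share this pattern of bonds. Membership goes by the changing bonds and by which of them share an atom, not by what else the molecule bears; the largest member has 10 non-hydrogen atoms. What is the starting molecule? It is an open-chain hydroxy ketone: a methylene group links C2, the alcohol carbon, to C3, the ketone carbon. What formal charges do you draw? None, on either side. Which hydrogens take part? There are two of them: H2, which sits on C2, and H9, which sits on the hydroxyl oxygen O9. Where do they end up? H2 ends on C3 and H9 ends on O8. Two bonds break, C2-H2 and O9-H9, and two bonds form, C3-H2 and O8-H9. What happens between the carbons and their oxygens? C2-O9 rises to a double bond, and C3-O8 drops to a single bond. Which atoms make up the ring at the transition state? The six reacting atoms are C2, H2, C3, O8, H9 and O9. And what is new in the product? It is again a hydroxy ketone, but C2 is now a ketone carbon with the vinyl group beside it, and C3 is an alcohol carbon bearing the former H2 and the hydroxyl group of O8. Measured from the minimum at the reactant end of the path, the two barriers share one level, B3LYP-D3(BJ)/def2-SVP, which also gave geometries and harmonic frequencies; the gas counts as ideal, 1 atm, 298.15 K; in this class one molecule passes through the saddle point. To reach a free energy of activation the electronic barrier is corrected for zero-point energy, for thermal enthalpy and, through minus the temperature times its change, for entropy. This step has an electronic barrier of 53.4 kcal/mol; in free energy it stands at 49.9 kcal/mol: a correction of -3.5 kcal/mol. Among 76 steps of this class the correction runs from -4.3 kcal/mol to -2.5 kcal/mol in four cases of five, with -3.2 kcal/mol as its median; the step told here lies inside that range. The rule to carry over: electronic barrier less 3.2 kcal/mol gives the barrier in free energy, within 1.1 kcal/mol for at least four in five counted steps. 53.4 kcal/mol less 3.2 kcal/mol leaves 50.2 kcal/mol; computed: 49.9 kcal/mol; the gap, 0.3 kcal/mol, lies inside the margin.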